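Take the step as drawn and look at what sits on its reacting atoms: `COC(=O)C[C-:3]([C:2](C)=[CH2:9])[N+:7](C)=[CH2:1]>>COC(=O)C[C:3]1=[C:2](C)[CH2:9][CH2:1][N:7]1C`.

As drawn, from left to right, this step is a 1,5-electrocyclisation of a C-vinyl azomethine ylide.

What do you see on the left? You see an open chain with two formal charges, negative on C3 and positive on N7, and these two atoms are bonded to each other. Besides N7, C3 carries C2 and a methylene group that leads to the methyl ester. C2 bears a methyl group and is double-bonded to C9, a methylene end. N7 bears a methyl group of its own and is double-bonded to C1, the other methylene end.

What do you see on the right? You see a neutral five-membered ring with one nitrogen, running N7, C1, C9, C2, C3 and back to N7. Which bond is new? C1-C9 forms, joining the two methylene ends. Which bonds are gone? None of the drawn bonds breaks outright. N7-C1 drops to a single bond, and C2-C9 drops to a single bond. C3-C2 rises to a double bond. Neither C3 nor N7 carries a formal charge on this side, and N7 has three single bonds, to C1, to C3 and to its methyl group.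

Reaction energies are differences between the reactant and the product, each at its lowest located minimum; the comparison is of electronic energies in the gas phase; one set of geometries, optimised at B3LYP-D3(BJ)/def2-SVP, serves both levels.

This step's reaction energy reads -47.5 kcal/mol at M06-2X/def2-TZVP and -51.4 kcal/mol at ωB97M-V/def2-TZVP: the reaction energy shifts by -3.9 kcal/mol.

Among the 169 steps counted for this class, the shift has its median at -3.5 kcal/mol; -4.4 kcal/mol to -2.1 kcal/mol holds eight of ten; this step is among those counted and lies inside that span.

With a further step of this class in hand, the estimate of the reaction energy at ωB97M-V/def2-TZVP is the value at M06-2X/def2-TZVP less 3.5 kcal/mol, give or take 1.4 kcal/mol (how far that span reaches from its median); the margin is on the shift between the two levels alone, not on how accurate either level is.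

For this step the rule yields -47.5 kcal/mol less 3.5 kcal/mol, that is -51.0 kcal/mol; the value computed at ωB97M-V/def2-TZVP is -51.4 kcal/mol, 0.4 kcal/mol away, inside the margin; without the median shift the two values lie 3.9 kcal/mol apart.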